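Notes to self on `N[CH2:4][C:3](OO)=[CH2:5]>>N[C@@H:4]1[CH2:5][C@@H:3]1OO`. Start with what is drawn. The reactant `[CH2:5]=[C:3]([CH2:4]N)OO` has a terminal methylene, C5, double-bonded to C3. C3 carries the hydroperoxy group and is also joined to C4. C4 is a methylene carbon bearing the amino group, and H4 is one of its hydrogens. The product `N[C@@H:4]1[CH2:5][C@@H:3]1OO` is a three-membered carbon ring made of C3, C4 and C5, with the amino group still on C4 and the hydroperoxy group still on C3.

Bookkeeping of the bonds. C4-H4 breaks. C3-H4 forms. C4-C5 forms, which closes the ring. C3-C5 drops to a single bond. At the transition state the reacting atoms form a ring of four atoms: C3, C4, C5 and H4.

What would one expect with the structures alone? The forecaster reasoned that nothing in the molecule offers an easy vehicle for the hydrogen. It thought that the amino group could only soften the loss of H4 from C4, and that the hydroperoxy group would do next to nothing for the ring closure. The forecaster judged that trading an alkene and a carbon-hydrogen bond for a small ring would cost energy, so it expected the saddle to stand above the product and the barrier to be very high. For the sequence the forecaster argued from the reverse reaction. It pictured the ring opening its carbon-carbon bond at the start and the hydrogen hopping only afterwards. Read forward, the hydrogen shift should then be the earlier event and the closure of C4 onto C5 the later one. The forecaster concluded that the path would run in two stages through one saddle. It expected a late transition state, with the hydrogen already placed as in the product.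

Now the path itself. Conventions: what follows is electronic energy at B3LYP-D3(BJ)/def2-SVP in the gas phase wherever nothing else is named, with each barrier counted from the minimum at the reactant end of the path. Also, by bond order is meant the Wiberg bond order in the IAO basis, by charge the IAO charge.

Near the start of the stretch, the thing to look at is where H4 stands between C4 and C3, and how wide the gap from C4 to C5 is: 2% into the stretch of the path in which the bonds change, the electronic energy at B3LYP-D3(BJ)/def2-SVP in the gas phase stands at 27.7 kcal/mol above the minimum at the reactant end of the path; C3-H4 is 1.72 Å long (bond order 0.05), C4-C5 is 2.52 Å long (0.04), C4-H4 is 1.17 Å long (0.81).

Where is the top? In the calculation the transition state lies at 17% of the stretch of the path in which the bonds change. The climb to it comes out as a barrier of 60.1 kcal/mol in electronic energy above the minimum at the reactant end of the path at B3LYP-D3(BJ)/def2-SVP in the gas phase. A single point on the same geometry gives a barrier of 64.0 kcal/mol in electronic energy above the minimum at the reactant end of the path at ωB97M-V/def2-TZVP//B3LYP-D3(BJ)/def2-SVP in the gas phase. On the height, the blind forecast of 70.0 kcal/mol for the barrier in electronic energy above the minimum at the reactant end of the path at B3LYP-D3(BJ)/def2-SVP in the gas phase lies 9.9 kcal/mol over the calculated value.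

How do the two bonds to H4 and the ring bond compare at that saddle? For the pair at H4, along the path C4-H4 and C3-H4 change together. For the ring bond, at the transition state, C4-C5 is less advanced than C3-H4, and at the transition state, C4-C5 is less advanced than C4-H4. The blind forecast that the transition state would be late does not hold: judged by how far the bond changes have come, the transition state is central.

Past the saddle, what remains to check is whether H4 has settled on C3 and what the distance between C4 and C5 is. Around the middle of the stretch, 49% into the stretch of the path in which the bonds change, the electronic energy at B3LYP-D3(BJ)/def2-SVP in the gas phase stands at 45.5 kcal/mol above the minimum at the reactant end of the path; C3-H4 is 1.11 Å long (bond order 0.89), C4-C5 is 2.46 Å long (0.34), C4-H4 is 2.06 Å long (0.02).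

When does the ring bond get its turn? The computed path says that C4-C5 reaches half of its change at 72% of the stretch of the path in which the bonds change, while C4-H4 reaches half of its change at 12% of that stretch. Concerning the sequence, the blind forecast that C4-H4 would change before C4-C5 along the path holds: along the path C4-H4 changes before C4-C5.

Last question, on how many stages there are along the way: the forecast that the path would run in two stages does not hold: the path runs in one stage.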